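You asked me: how high is the barrier for this step, and how far does each moving proton sit from its new partner at the transition state?

Let us begin with what the forecaster could see. It had the structures, the bonds that change, the level and the medium, and it saw no number of the calculation. Here is the reaction it saw: `C1c2ncn(Cc3ccccc3)c2C[C@@H]([C@:4]([O-:7])([NH2+:6]CCC)OC)N1S(c1ccc(cc1)C)(=O)=O.[c:1]1(cccc[nH:11]1)=[O:3]>>N1(S(=O)(c2ccc(C)cc2)=O)[C@@H](Cc2c(C1)ncn2Cc1ccccc1)[C@:4]([NH:6]CCC)(OC)[OH:7].[OH:3][c:1]1[n:11]cccc1`

In kind, the step is a proton relay through 2-pyridone which converts a zwitterionic tetrahedral adduct into the neutral one.

Read the structures first. In the substrate, C4 carries a methoxy group, the negatively charged O7 and the positively charged N6, and H6 sits on N6. In the pyridone, H11 sits on N11, and O3 is double-bonded to C1. As drawn, O7-H11 and H6-O3 form, and N6-H6 and N11-H11 break.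

Now the forecaster's thinking. The forecaster reasoned that in the gas phase the charge-separated reactants would be very high in energy. It reasoned that neutralising this separation should make the step strongly downhill. It expected the charged adduct to be barely protected from collapse to the neutral pair, and that judgement gave its figure for the barrier.

The forecaster then turned to the two protons. The forecaster argued that in the gas phase the pyridone nitrogen should be far more acidic than the conjugate acid of the alkoxide (a mistake, since that conjugate acid is here a cation and the stronger acid), and concluded that H11 should move first and easily toward O7. It expected N11-H11 to be clearly stretched at the transition state, well beyond its normal length. It pictured a pyridonate-like ring whose more basic O3 would pull H6 from N6. It expected H6-O3 to be fairly long but within the range of a shared proton, since the ammonium proton would be released as well.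

Now for the calculation itself. The energies and geometries were obtained with OrbMol v2 (a neural network potential). Gas-phase electronic energy is meant, counted from the reactant-side minimum; in that minimum the molecules lie together as one complex.

How large is the barrier, then? The calculation shows a 3.5 kcal/mol barrier. The blind guess of 3.0 kcal/mol for the barrier was 0.5 kcal/mol too low. The step as a whole has a reaction energy that comes to -4.3 kcal/mol between the minima at either end, with the products still together as one complex. The start is one located arrangement of the partners, in one conformer, which need not be the lowest.

Next, the geometry. Take H6, the proton that goes from N6 to O3. The optimised saddle point shows an H6-O3 separation of 1.61 Å at the saddle point. The forecast of 1.32 Å for H6-O3 lay 0.29 Å too short. On the side of O7, H6-O3 at the transition state, 1.61 Å, is longer than O7-H11, 1.16 Å. At N6, the reactants show an N6-H6 length of 1.03 Å at the path's reactant end, and the saddle point shows N6-H6 measuring 1.07 Å in the transition structure. In the products, the two new bonds appear as O7-H11 measuring 0.99 Å at the product end of the path and H6-O3 measuring 1.00 Å in the path's last minimum.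

Lengths are one measure, and bond orders are another. The bond orders are of Wiberg's kind, computed with GFN2-xTB. Around H11, the saddle point has O7-H11 with a bond order of 0.49 at the saddle point and N11-H11 with a bond order of 0.38. Around H6, the same structure has H6-O3 with a bond order of 0.13 and N6-H6 with a bond order of 0.76. Among the heavy atoms, it has C4-O7 with a bond order of 1.12, C4-N6 with a bond order of 0.80 and O3-C1 with a bond order of 1.43.

That leaves the proton on the pyridone nitrogen. The reactants contain N11-H11 measuring 1.06 Å in the path's first minimum, and the saddle point contains N11-H11 measuring 1.34 Å at the saddle. The guess of 1.42 Å for N11-H11 was 0.08 Å too long. The potential was trained to match ωB97M-V with def2-TZVPD. A fit to DFT on similar steps lowered the energy of the saddle point by three tenths of a kcal/mol. Zero-point energy is left out of the electronic energies, while a hydrogen moves in this step.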